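Look at the reactant `C[CH:9](C)[CH2:7][O:3][N:1]=[C:8]=O` and see what sits where. C9 is a carbon with two methyl groups and one hydrogen, and it is bonded to the methylene carbon C7. C7 hangs on O3, O3 on N1, and N1 is doubly bonded to C8, which carries a terminal oxygen through a second double bond. Now look at the product `[CH2:7]=[O+:3]/[N:1]=[C:8](/[O-])[CH:9](C)C`. The chain from C7 through O3 and N1 to C8 is still there, but C9 has changed its partner. What has to happen? C9-C7 breaks and C9-C8 forms. As drawn, C7-O3 rises to a double bond, the bond from C8 to its terminal oxygen drops to a single bond, O3 takes a positive formal charge, and the terminal oxygen on C8 takes a negative one. Count the reacting atoms, C9, C7, O3, N1 and C8, and you have a ring of five atoms at the transition state.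

What would you expect with nothing but these drawings? The forecaster reasoned that a saturated alkyl carbon has no pi system with which to bridge the two ends. It reasoned that a carbon-carbon single bond would have to be given up against only weak new bonding to C8, and that the barrier should be large for it. The forecaster thought that the charge-separated product would lie above the neutral reactant, so the transition state should come late. It expected C9-C7 to be largely broken by the time C9-C8 took hold. The forecaster pictured a single transition state with no hidden intermediate, so the path should run in one stage.

Now walk the path with me. Two conventions come with us: energies are given in electronic energy at B3LYP-D3(BJ)/def2-SVP in the gas phase, unless something else is named, and a barrier is counted from the minimum at the reactant end of the path. Also, by bond order is meant the Wiberg bond order in the IAO basis, by charge the IAO charge.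

Keep your eye on C9 and its two partners. Where do the atoms stand on the way up? The calculation gives a point on the climb: at 27% of the stretch of the path in which the bonds change the electronic energy at B3LYP-D3(BJ)/def2-SVP in the gas phase is 51.7 kcal/mol above the minimum at the reactant end of the path, with C9-C8 at 2.20 Å (bond order 0.15), C9-C7 at 1.96 Å (0.74).

Where is the top? On the position of the transition state: the blind forecast that the transition state would be late does not hold: judged by how far the bond changes have come, the transition state is central. How high is it? For the height, the calculation gives a barrier of 66.7 kcal/mol in electronic energy above the minimum at the reactant end of the path at B3LYP-D3(BJ)/def2-SVP in the gas phase. A second energy on the same geometry gives a barrier of 67.6 kcal/mol in electronic energy above the minimum at the reactant end of the path at ωB97M-V/def2-TZVP//B3LYP-D3(BJ)/def2-SVP in the gas phase. On the height: the blind forecast of 55.0 kcal/mol for the barrier in electronic energy above the minimum at the reactant end of the path at B3LYP-D3(BJ)/def2-SVP in the gas phase came out 11.7 kcal/mol too low.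

Now go past the top and look again at the same two distances around C9. Close to the product end of the stretch, at 96% of the stretch of the path in which the bonds change the electronic energy at B3LYP-D3(BJ)/def2-SVP in the gas phase is 54.7 kcal/mol above the minimum at the reactant end of the path, with C9-C8 at 1.65 Å (bond order 0.86), C9-C7 at 2.59 Å (0.06).

Do the two bonds at C9 change one by one? On the sequence: the blind forecast that C9-C7 would change before C9-C8 along the path has the numbers leaning its way: the bond orders above put C9-C7 ahead, though the lead is not large enough on every measure for a firm call. And how is the path as a whole built? On its shape: the forecast that the path would run in one stage holds: the path has a single stage.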